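In `[H]/[N:7]=[C:3](\C)C[CH:9]([C:4]#C)[NH2:1]` the carbon C9 carries three things that matter: the amino nitrogen N1 with its hydrogen H1, the ethynyl group attached through C4, and a methylene group that links C9 to C3. The carbon C3 is the imine carbon, drawn with a double bond to N7 and bearing a methyl group. In `[H]/[N:1]=[CH:9]/C[C:3](C)([C:4]#C)[NH2:7]` the roles of the two carbons are exchanged. The ethynyl group and an amino group now stand on C3, next to the methyl group, and C9 has become the carbon of an imine. Four bonds account for the redrawing. C3-C4 forms and C9-C4 breaks, so the ethynyl group passes from one carbon to the other across the methylene bridge. N7-H1 forms and N1-H1 breaks, so the hydrogen passes between the two nitrogen atoms. Alongside these, C9-N1 rises to a double bond and C3-N7 drops to a single bond. At the saddle point the reacting atoms form a ring of six atoms. The geometries of the saddle point and of the minima on both sides were optimised at B3LYP-D3(BJ)/def2-SVP in the gas phase, and each further level is a single point on those geometries. How high is a barrier that asks for a carbon-carbon bond and a nitrogen-hydrogen bond to be given up in the same step? How does the product end compare with the reactant end, given that both hold one imine, one amine and one alkyne? And how far does each answer depend on the level named with it? A convention comes before the energies: unless something else is named, an energy here is an electronic energy at B3LYP-D3(BJ)/def2-SVP in the gas phase, and a barrier is counted from the minimum at the reactant end of the path. For the step as optimised, the calculation finds a 56.9 kcal/mol barrier in electronic energy above the minimum at the reactant end of the path at B3LYP-D3(BJ)/def2-SVP in the gas phase. The two ends of the path are separated by a reaction energy in electronic energy between the minima at the two ends of the path at B3LYP-D3(BJ)/def2-SVP in the gas phase that comes to 3.3 kcal/mol. The second level in turn yields a 62.4 kcal/mol barrier in electronic energy above the minimum at the reactant end of the path at M06-2X/def2-TZVP//B3LYP-D3(BJ)/def2-SVP in the gas phase. Set against the geometry's own level, in electronic energy in the gas phase, the change from B3LYP-D3(BJ)/def2-SVP to M06-2X/def2-TZVP//B3LYP-D3(BJ)/def2-SVP raises the barrier, counted from the minimum at the reactant end of the path, by 5.5 kcal/mol. Between the minima it gives a reaction energy in electronic energy between the minima at the two ends of the path at M06-2X/def2-TZVP//B3LYP-D3(BJ)/def2-SVP in the gas phase that comes to 2.7 kcal/mol. The third level has a 61.3 kcal/mol barrier in electronic energy above the minimum at the reactant end of the path at ωB97M-V/def2-TZVP//B3LYP-D3(BJ)/def2-SVP in the gas phase. Here, in electronic energy in the gas phase, the change from B3LYP-D3(BJ)/def2-SVP to ωB97M-V/def2-TZVP//B3LYP-D3(BJ)/def2-SVP raises the barrier, counted from the minimum at the reactant end of the path, by 4.4 kcal/mol. For the two minima the computed result is a reaction energy in electronic energy between the minima at the two ends of the path at ωB97M-V/def2-TZVP//B3LYP-D3(BJ)/def2-SVP in the gas phase that comes to 2.6 kcal/mol.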